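`C[C:2]([CH3:8])=[C:6](C)[N-:7][N+:3]#[C:1]c1ccc([N+](=O)[O-])cc1`

The bond H8-C1 has to be made and the bond H8-C8 has to be broken in `C[C:2]([CH3:8])=[C:6](C)[N-:7][N+:3]#[C:1]c1ccc([N+](=O)[O-])cc1>>C[C:2](=[CH2:8])/[C:6](C)=[N:7]\[N:3]=[CH:1]\c1ccc([N+](=O)[O-])cc1`. As drawn, from left to right, this step is a [1,6] shift of hydrogen from a methyl group, cis to the dipole on the far carbon of the vinyl group, to the nitrile carbon of an N-vinyl nitrile imine, giving an azine. This shift is one of two rival steps of this nitrile imine, and this calculation does not show it to beat the other, ring closure to a 4H-pyrazole.

What does the reactant hold at its reacting atoms? Its chain of six atoms runs from C8 through C2, C6, N7 and N3 to C1. C8 is a methyl carbon with three hydrogens, one of them H8. C2 bears C8 and a second methyl group, and C6 bears a third methyl group and N7. The drawing gives N7 a formal negative charge and N3 a formal positive charge. At the far end of the chain, C1 has no hydrogen and bears a phenyl ring with a nitro group para to C1.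

What becomes of the bonds along the chain? C8-C2 rises to a double bond, which makes C8 a methylene end with two hydrogens. C2-C6 drops to a single bond. C6-N7 rises to a double bond. N3-C1, a triple bond in the reactant, is a double bond in the azine.

What does the azine show at its nitrogens and at C1? N7 and N3 carry no formal charge there, and C1 bears the former H8 beside the phenyl ring.

Each barrier stands above the reactant at its lowest located minimum; the structures are the gas-phase ones throughout, and a solvent model is laid on them in single-point calculations; the barriers told here are electronic energies, all at B3LYP-D3(BJ)/def2-SVP. This step's barrier is 24.7 kcal/mol in the gas phase and 24.8 kcal/mol in a conductor-like polarizable continuum model of acetonitrile: a change of +0.1 kcal/mol. Taking the 99 counted steps of the class together, the shift of the barrier has -0.7 kcal/mol as its median and -1.1 kcal/mol to -0.3 kcal/mol as the span of eight in ten; this step is one of the counted; it lies above that span. Should a further step of the class come up, the barrier in the conductor-like model of acetonitrile is estimated as the one in the gas phase less 0.7 kcal/mol, the margin being 0.4 kcal/mol, the span's greatest distance from the median; that margin is on the change of medium alone; more than half of the median shift is margin here (0.4 kcal/mol of 0.7 kcal/mol): the direction carries to a further step, the size much less so. Worked through for this step, 24.7 kcal/mol less 0.7 kcal/mol equals 24.0 kcal/mol; computed in the conductor-like model of acetonitrile, the barrier is 24.8 kcal/mol, so that 0.8 kcal/mol lies between the two, outside the margin; without the 0.7 kcal/mol of the rule the gap is 0.1 kcal/mol, the smaller of the two: here the 0.7 kcal/mol takes the estimate further off.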